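The forecaster saw the drawn structures, the bonds that change, the level and the medium; it saw no energy, no length and no charge. The step on the page is `COC(=O)C[C:1]#[C:5][CH2:3][O:8][C:2](C)=[CH2:9]>>COC(=O)C[C:1]([CH2:9][C:2](C)=[O:8])=[C:5]=[CH2:3]`. As drawn, from left to right, this step is a propargyl Claisen-type [3,3]-sigmatropic rearrangement to an allene.

Start with the drawing, as anyone at the bench would. On the left, O8 links C3 to C2, and C2 carries a methyl group and the terminal methylene carbon C9. C3 is joined to C5, C5 is tied to C1 by the triple bond, and C1 carries the methylene that leads to the methyl ester. On the right, C9 is bonded to C1, C2 is a ketone carbon with O8 as its oxygen, and C1, C5 and C3 make up the allene. So C9-C1 forms and O8-C3 breaks. C2-O8 rises to a double bond, C9-C2 drops to a single bond, C3-C5 rises to a double bond, and C5-C1 drops from a triple to a double bond. The atoms C1, C5, C3, O8, C2 and C9 make up the ring of six at the transition state.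

The forecaster reasoned that the methyl group on C2 should make C9 slightly more nucleophilic and bring the barrier down a little. It also expected a weak inductive pull from the ester-bearing methylene to make C1 marginally more receptive to C9. Attack on an alkyne carbon should cost a bit more than attack on an alkene carbon, because the linear fragment would have to bend. The forecaster concluded that the barrier should sit slightly above that of the simple allyl analogue. It pictured a loosely bound transition state and guessed a length for each of the two bonds O8-C3 and C9-C1. A delocalised array of six atoms should place that transition state centrally along the path, neither like the reactant nor like the product.

Now to the energies. Unless the sentence names something else, read every energy as electronic energy at ωB97M-V/def2-TZVP on geometries from B3LYP-D3(BJ)/def2-SVP in the gas phase and every barrier as measured from the reactant at its lowest located minimum. The climb comes out as a 30.1 kcal/mol barrier at ωB97M-V/def2-TZVP//B3LYP-D3(BJ)/def2-SVP in the gas phase, in electronic energy, above the reactant at its lowest located minimum. The blind forecast of 30.0 kcal/mol for the barrier in electronic energy above the reactant at its lowest located minimum at ωB97M-V/def2-TZVP//B3LYP-D3(BJ)/def2-SVP in the gas phase lies 0.1 kcal/mol under the calculated value and counts as a hit. The step as a whole has a reaction energy of -26.0 kcal/mol at ωB97M-V/def2-TZVP//B3LYP-D3(BJ)/def2-SVP in the gas phase, in electronic energy, between the reactant and the product, each at its lowest located minimum.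

Next come the two bonds that a chemist would circle on the drawing. The new bond ends with a C9-C1 distance of 1.52 Å at the product end of the path. The optimised saddle point has a C9-C1 distance of 2.10 Å at the transition state. The forecast of 2.25 Å for C9-C1 is 0.15 Å longer than the calculated value and counts as a hit. The bond that breaks starts with an O8-C3 distance of 1.42 Å at the reactant end of the path. The same bond then shows an O8-C3 distance of 1.72 Å at the transition state. The forecast of 1.90 Å for O8-C3 is 0.18 Å longer than the calculated value.

The bonding comes next, and here charges are IAO charges and bond orders are Wiberg bond orders in the IAO basis, at B3LYP-D3(BJ)/def2-SVP. The two bonds drawn as forming and breaking carry a C9-C1 bond order of 0.39 at the transition state and an O8-C3 bond order of 0.58. The oxygen end of the ring shows a C2-O8 bond order of 1.30 and a C9-C2 bond order of 1.45. The allene end of the ring has a C3-C5 bond order of 1.33 and a C5-C1 bond order of 2.32.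

The charges on the atoms of the breaking bond can be read at both ends of that stretch of path. O8 carries a charge of -0.34 e on O8 at the reactant end of the path and then a charge of -0.40 e on O8 at the transition state. C3 carries a charge of -0.05 e on C3 at the reactant end of the path and then a charge of -0.10 e on C3 at the transition state.

What remains is the timing of the whole shift. The path runs in one stage, and along the path C9-C1 and O8-C3 change together. C9-C1 has made 40% of its change in bond order at the transition state, and O8-C3 has made 38% of its change in bond order. C9-C1 and O8-C3 are about equally far along at the transition state, and the calculation assigns a synchronicity of 0.98 at the transition state. On average the two forming and breaking bonds stand at 39% of their change in bond order at the transition state. As for where the saddle point stands on the path, the blind forecast that the transition state would be central does not hold: the transition state is early.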